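In `O=[S:7]1(=O)[CH2:10][CH:6]=[CH:8][CH:4]=[C:1](Br)[CH2:3]1` the sulfur atom S7 carries two doubly bonded oxygens and stands between two methylene carbons, C3 and C10, in a seven-membered ring. Each methylene carbon bears two hydrogens and no other group. C3 is attached to C1, which bears the bromine atom and a double bond to C4. C10 is attached to C6, which bears one hydrogen and a double bond to C8. C4 and C8, each with one hydrogen, are joined by a single bond. The reaction as drawn is `O=[S:7]1(=O)[CH2:10][CH:6]=[CH:8][CH:4]=[C:1](Br)[CH2:3]1>>O=[S:7]=O.Br[C:1](/[CH:4]=[CH:8]\[CH:6]=[CH2:10])=[CH2:3]`. The step drawn here, read from left to right, is a cheletropic loss of sulfur dioxide from a 2,7-dihydrothiepine 1,1-dioxide to a hexa-1,3,5-triene whose middle double bond is cis along the chain. Two bonds break, C3-S7 and C10-S7, and both end at the same sulfur atom, which departs with its two oxygens as `O=S=O`. In the carbon skeleton C1-C3, C8-C4 and C10-C6 each rises to a double bond, while C4-C1 and C6-C8 each drops to a single bond. The product `[CH2:10]=[CH:6]/[CH:8]=[CH:4]\[C:1](=[CH2:3])Br` is an open chain of six carbons, and C3 and C10, each now free of sulfur, are its two methylene ends. One level throughout, B3LYP-D3(BJ)/def2-SVP, geometries and harmonic frequencies included; 298.15 K, an ideal gas at 1 atm; in this class one molecule passes through the saddle point; each barrier is taken from the reactant at its lowest located minimum. Three terms lead from the electronic barrier to the free energy of activation: zero-point energy, thermal enthalpy, and minus the temperature times the entropy, each as a change. This step's barrier is 19.6 kcal/mol in electronic energy and 15.7 kcal/mol in free energy: a correction of -3.9 kcal/mol. One molecule keeps its translation and nearly all its rotation: the entropy term alone comes to -1.8 kcal/mol. 109 steps counted for the class: a median correction of -4.0 kcal/mol, four in five between -4.7 kcal/mol and -3.1 kcal/mol; this step's correction lies inside that range. An estimate for a further step of the class: its electronic barrier with 4.0 kcal/mol taken off, give or take 0.9 kcal/mol; at least four counted steps in five bear that out. Applied here the rule yields 15.6 kcal/mol, the calculation 15.7 kcal/mol; that leaves 0.1 kcal/mol, which is inside the margin. With the geometries unchanged, a better level, ωB97M-V/def2-TZVP, gives this step an electronic barrier of 36.2 kcal/mol.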